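Question: what does the step between propene and peracetic acid do to its bonds, and how high is its barrier? As drawn, the step is `C[CH:8]=[CH2:7].C[C:4](=O)[O:6]O>>C[C:4](=O)[CH:8](C)[CH2:7][O:6]O`: a methyl group sits on C8 and two hydrogens on C7, while C4 bears a methyl group and a doubly bonded oxygen, and O6 bears a hydroxyl group. A carbon-carbon bond forms, a carbon-oxygen bond forms, a carbon-oxygen bond breaks and a carbon-carbon double bond becomes a single bond: this step and the other members of its class, steps that start from two molecules, taken from a public data set and computed anew, share this pattern of bonds. Of a structure only the changing bonds, and which of them have an atom in common, decide on membership; 10 non-hydrogen atoms is the largest member's size.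

Propene, `[CH2:7]=[CH:8]C`, is the alkene of the pair, and C8 and C7 are the two carbons of its double bond. Peracetic acid, `C[C:4](=O)[O:6]O`, is a peroxy acid: C4 is its carbonyl carbon, and O6 is the oxygen that links C4 to the hydroxyl-bearing oxygen. The acid is cut at C4-O6, which breaks. The acetyl unit on one side of that cut is bound to the methyl-bearing alkene carbon as C4-C8 forms. The hydroperoxy unit on the other side is bound to the methylene end as O6-C7 forms. C8-C7 drops to a single bond. At the saddle point the reacting atoms C4, C8, C7 and O6 form a ring of four atoms. The product, `C[C:4](=O)[CH:8](C)[CH2:7][O:6]O`, is a ketone and a hydroperoxide in one molecule: C8 now bears an acetyl group beside its methyl group, and C7 now bears a hydroperoxy group.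

In this class two molecules meet at the saddle point; level, geometries and harmonic frequencies: B3LYP-D3(BJ)/def2-SVP; ideal gases, 298.15 K, 1 atm each; barriers count from the separated molecules. A free energy of activation holds more than the electronic barrier: the changes in zero-point energy and thermal enthalpy, and the entropy change times minus the temperature. The electronic barrier of this step, 47.4 kcal/mol, becomes 61.4 kcal/mol in free energy: the correction amounts to +14.0 kcal/mol. At the saddle point the two partners travel and tumble as one body; the free motion that is lost shows in the entropy term, +13.9 kcal/mol by itself. 170 steps counted for the class: a median correction of +12.6 kcal/mol, four in five between +9.8 kcal/mol and +14.2 kcal/mol; this step's correction lies inside that range. An estimate for a further step of the class: its electronic barrier and 12.6 kcal/mol on top, give or take 2.8 kcal/mol; at least four counted steps in five bear that out. Applied here the rule yields 60.0 kcal/mol, the calculation 61.4 kcal/mol; that leaves 1.4 kcal/mol, which is inside the margin.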